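I begin with what the forecaster had. It saw no number of the calculation. It saw the structures, the bonds that change, the level and the medium. The reaction as drawn is `CO[c:5]1[cH:4][c:6](cc2c1oc(N1CCN(C)CC1)n2)Cl.[CH3:7]>>C1CN(c2nc3c(o2)=[C:5](OC)[C@H:4]([CH3:7])[C:6](Cl)C=3)CCN1C`.

I read the drawing. The methyl radical meets the substrate at C4. C4 bears a hydrogen. One neighbour is C5, with the methoxy group. The other is C6, with the chlorine. C4-C7 forms. In the product C4 carries the methyl group and its hydrogen.

As drawn, the step is an addition of a small carbon radical to a ring carbon of a six-membered aromatic ring.

Now I retell the forecaster's reasoning, step by step. The forecaster expected the new bond to cost the ring its aromatic character. It pictured the unpaired electron of the adduct spread over C5, C6 and the ring-fusion carbon para to C4. It reasoned that the oxygen lone pair, the chlorine and the oxazole with its piperazine nitrogen should each help there. It argued that the fused ring should have less aromatic character to lose than benzene. The forecaster assumed that polar effects should be small for a methyl radical. The forecaster judged that a methyl group attacking from above the ring should pay only a small price for the neighbours of C4. It concluded that the electronic barrier should lie slightly below that of a simple benzene ring. The forecaster reasoned that joining two species into one at standard state should cost translational and rotational entropy. It concluded that this cost should come on top of the electronic barrier. The forecaster expected an exothermic step and therefore an early transition state. It concluded that the forming bond should be long there.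

I turn to the calculation now: gas-phase free energy (1 atm, 298 K, low modes after Grimme) is meant, counted from the separated molecules. The origin of both geometries and energies is OrbMol v2, which is a neural network potential.

I take the two sides. The calculation shows a -4.6 kcal/mol reaction energy between the separate, relaxed molecules of the two sides.

How high is the climb? Next comes a barrier that comes to 19.3 kcal/mol. The blind guess of 18.0 kcal/mol for the barrier was 1.3 kcal/mol too low. The barrier is that of a single starting conformer.

I move to the ring. I note a C4-C6 distance of 1.40 Å at the reactant end of the path, C4-C6 at 1.42 Å in the transition state and C4-C6 at 1.51 Å at the end of the path. The other ring bond gives C5-C4 measuring 1.39 Å in the path's first minimum, C5-C4 at 1.42 Å in the transition state and C5-C4 at 1.51 Å at the path's end.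

The last item is the new bond. I note a C4-C7 length of 1.54 Å at the end of the path. I set beside it C4-C7 at 2.18 Å at the saddle point. The forecast of 2.28 Å for C4-C7 turned out 0.10 Å too long. The potential approximates ωB97M-V in def2-TZVPD. One shift fitted to DFT on related steps raised the energy of the separated reactants by four tenths of a kcal/mol.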